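The diene `[CH2:8]=[CH:4]/[CH:9]=[CH:3]/F` carries a fluorine on its terminal carbon C3, and its other end, C8, is a methylene carbon. The partner `[CH2:5]=[C:1](F)C(=O)OC` bears an ester group and a fluorine on C1, and its methylene end is C5. In the second member, the partner `[CH2:5]=[C:1](CO)C(=O)OC` keeps the ester group and has a hydroxymethyl group on C1 in place of the fluorine. Everything else stays as drawn. The one change sits on an atom of the reaction itself: two bonds form, C8-C5 and C3-C1, and C1 is an end of the second. C4-C9 rises to a double bond, and C8-C4, C9-C3 and C5-C1 drop to single bonds. The product has a ring of six carbons, with C1 carrying the ester group and the varied group, next to C3 with its fluorine.

From these structures the forecaster reasoned that a fluorine on C1 would pull electron density out of the alkene and help the ester group activate the double bond. It expected the hydroxymethyl group to donate weakly and to make its alkene a worse partner for the diene. It thought that fluorine would be small beside the new bond C3-C1 and that the hydroxymethyl group would be a larger, rotating group with its own oxygen. Such a group should raise the barrier as C1 pyramidalizes. The forecaster expected the fluoro member to have the lower barrier, and it guessed a size for the gap.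

The level is ωB97M-V/def2-TZVP//B3LYP-D3(BJ)/def2-SVP in the gas phase and the energies are given in electronic energy, unless something else is named; a barrier is counted from the separated molecules. The order of the two barriers: the blind forecast that the fluoro member would have the lower barrier does not hold: the barrier in electronic energy above the separated molecules at ωB97M-V/def2-TZVP//B3LYP-D3(BJ)/def2-SVP in the gas phase for the fluoro member, 18.7 kcal/mol, is higher than that for the hydroxymethyl member, 17.0 kcal/mol. The blind forecast of 2.5 kcal/mol for the gap by which the fluoro member would lie below the other, both barriers taken in electronic energy above the separated molecules at ωB97M-V/def2-TZVP//B3LYP-D3(BJ)/def2-SVP in the gas phase, came out 4.2 kcal/mol too large. With hydroxymethyl in place of fluorine on C1, the barrier in electronic energy above the separated molecules at ωB97M-V/def2-TZVP//B3LYP-D3(BJ)/def2-SVP in the gas phase of the hydroxymethyl member lies 1.7 kcal/mol below that of the fluoro member.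

Each transition state comes next. The bond to ask about is C3-C1, which ends on the changed carbon, and then C8-C5. Bond orders are Wiberg bond orders in the IAO basis, at B3LYP-D3(BJ)/def2-SVP. At the transition state of the fluoro member, C8-C5 is further along than C3-C1, and C8-C5 is further along than C3-C1 at the transition state of the hydroxymethyl member. The transition state is early in both members. The two members are about the same in the mean share of their change in bond order that the two forming bonds have made, the share of its change in bond order that C8-C5 has made, the share of its change in bond order that C3-C1 has made and the synchronicity, all at the transition state.

The step ends at the ring of the product, and the reaction energy in electronic energy between the separate, relaxed molecules of the two sides at ωB97M-V/def2-TZVP//B3LYP-D3(BJ)/def2-SVP in the gas phase for the fluoro member, -48.6 kcal/mol, is lower than that for the hydroxymethyl member, -46.2 kcal/mol. The last comparison concerns the level of the geometries: the barrier in electronic energy above the separated molecules at B3LYP-D3(BJ)/def2-SVP in the gas phase for the hydroxymethyl member, 7.5 kcal/mol, is lower than that for the fluoro member, 10.6 kcal/mol.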